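`C/[N:9]=[N+:3](\C)[N-:5]c1ccccc1F.Cl[C:8]#[CH:7]`

The ring of atoms in which the bonds change has five members, N9, N3, N5, C7 and C8, in the reaction `C/[N:9]=[N+:3](\C)[N-:5]c1ccccc1F.Cl[C:8]#[CH:7]>>C[N:9]1[N:3](C)[N:5](c2ccccc2F)[CH:7]=[C:8]1Cl`. Three of them form the nitrogen chain of the first molecule. In that chain N9 is joined by a double bond to N3, which carries a formal positive charge, and N3 is joined by a single bond to N5, which carries a formal negative charge. A methyl group sits on N9 and another on N3. N5 bears a phenyl ring with a fluorine atom on the ring carbon next to the one attached to N5. The other two atoms are the carbons of the triple bond of chloroethyne: C8 bears the chlorine atom and C7 a hydrogen atom. Two bonds form and no bond breaks: N9-C8 closes one side of the ring and N5-C7 closes the other. N9-N3 drops to a single bond, and C8-C7 drops to a double bond. The formal charges on N3 and N5 are gone. The product holds a new uncharged ring of five atoms, three nitrogens in a row and two carbons.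

A card (the numbers of one class's reactions, counted together) of this reaction's class rests on 46 reactions that we have computed ourselves; each is, as drawn, a 1,3-dipolar cycloaddition of an azimine to an alkyne; these reactions all pair an azimine that bears methyl groups on its middle nitrogen and one end nitrogen and a group on the other, with a terminal alkyne; where a reaction has more than one path, the card counts the one that bonds the substituted carbon of the alkyne to the methyl-bearing end nitrogen of the dipole; in all they have 15 to 19 non-hydrogen atoms. The setting: electronic energy, ωB97M-V/def2-TZVP//B3LYP-D3(BJ)/def2-SVP, the gas phase; a barrier is measured from the separated molecules. The card's barriers: median 13.3 kcal/mol; eight in ten from 10.8 kcal/mol to 17.9 kcal/mol. For a member left out, the estimate by the others' median lies 2.4 kcal/mol from its calculated barrier on the mean; it comes within two kcal/mol for 48% of the members. Made without this reaction, the estimate is 13.3 kcal/mol. Computed for this reaction itself, the barrier is 21.3 kcal/mol. That lies over the upper end of the span of the card's middle eight tenths. Estimate and calculation lie 8.0 kcal/mol apart, the estimate too low; on the mean the card errs by 2.4 kcal/mol, so this miss is the larger. At the saddle point, N9-C8: between 2.08 Å and 2.27 Å in eight of ten of the card's reactions, 2.13 Å by the card's estimate, 2.15 Å in the calculation; N5-C7: between 2.05 Å and 2.25 Å in eight of ten of the card's reactions, 2.16 Å by the card's estimate, 2.18 Å in the calculation. The two forming bonds are equally long to within 0.03 Å, in the estimate and in the calculation.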